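How far along its path does the saddle point lie when this ring gives up sulfur dioxide, and does this step go with the others of its class?

Let us begin with the groups, as the drawing gives them: `C[C@H:9]1[C:7](c2cccc([N+](=O)[O-])c2)=[CH:6][CH2:8][S:3]1(=O)=O>>C/[CH:9]=[C:7](/c1cccc([N+](=O)[O-])c1)[CH:6]=[CH2:8].O=[S:3]=O`. The ring has five atoms, in this order around it: S3, C9, C7, C6 and C8. S3 bears two doubly bonded oxygens, and its two bonds to carbon run to C9 and C8. C9 carries a methyl group and one hydrogen, and it is a stereocentre as drawn. C7, the neighbour of C9, carries a phenyl ring with a nitro group at its meta position. C6 carries one hydrogen, and C8 is a methylene group. The two carbons on sulfur therefore differ: C9 has the methyl group and stands next to the aryl-bearing carbon, while C8 has only hydrogens and lies two bonds from C7.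

The step drawn here, read from left to right, is a cheletropic loss of sulfur dioxide from a 3-sulfolene to a diene.

Now follow the atoms around the ring. Two bonds break, C9-S3 and C8-S3, and S3 leaves with both its oxygens as sulfur dioxide. The four carbons stay linked in the same order, as a chain. C9-C7 rises to a double bond. C6-C8 rises to a double bond as well. C7-C6, the double bond of the ring, drops to a single bond. No new pair of atoms becomes bonded, and each carbon has the same hydrogens in the diene as in the ring. The diene has C9 at one end, still with its methyl group, and C8 at the other, as a methylene end. The aryl group stays on C7, an inner carbon of the chain, and C9 is no longer a stereocentre. The methyl group and the nitrophenyl group appear nowhere in the list of changing bonds, though both sit on or beside the carbons that change.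

What remains to ask concerns the two bonds that break: how much of each has gone when the path passes its highest point, and where does that place this step among its like?

A bond's progress is the share made of its change in Wiberg bond order from end to end of the path; the energies, electronic, in the gas phase, at B3LYP-D3(BJ)/def2-SVP, count from the minimum at the reactant end of the path. The barrier comes to 23.2 kcal/mol, the reaction energy to +2.5 kcal/mol. At the saddle point C9-S3 measures 2.22 Å (bond order 0.40) and C8-S3 measures 2.43 Å (bond order 0.29). On the mean the two breaking bonds have come 55% of their way at the saddle point; the 408 steps of its class computed alike show a median of 54%, eight of ten between 50% and 58%: this step lies inside that span. Of these steps the half with a reaction energy of +1.1 kcal/mol or under has its saddle points at a median of 54%, the other half at 55%: within a point of each other: in this class the two halves do not part; this step is of the half with the higher reaction energies. Taken class by class, 87 classes computed alike: the classes' saddle points lie at a median of 27% in the third with the most downhill median reaction energies (-107.9 kcal/mol to -31.5 kcal/mol), 39% in the middle third, 51% in the third at the uphill end (-9.5 kcal/mol to +39.7 kcal/mol); this step's class, at +1.1 kcal/mol, belongs to the last third; for related steps textbooks know this direction, the more downhill the earlier the saddle point, as the Hammond postulate. Within 4 points of the median of this step's class: there lie eight of ten or more of its steps, and so much a next step of the class has to allow for. With the geometries unchanged, a better level, ωB97M-V/def2-TZVP, gives this step a barrier of 36.9 kcal/mol and a reaction energy of +14.5 kcal/mol. At ωB97M-V/def2-TZVP the median reaction energy for this step's class would be about +14 kcal/mol in place of +1.1 kcal/mol.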